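I write down the step as drawn: `[OH:4][C@@]12C[C@@](C)([C@H](O)CC1)CC[C@@H]([C@H]2C=O)/C(=C\C=C\C(C)(C)O)C=O.n1(cc[n+:9](c1)[C:5](=O)C)C.CC(=O)[O-:3]>>C(/C=O)(=C\C=C\C(C)(C)O)[C@H]1CC[C@@]2([C@@H](CC[C@]([O:4][C:5](C)=O)([C@@H]1C=O)C2)O)C.O=C([OH:3])C.n1(C)c[n:9]cc1`. The drawing shows an acyl transfer from an acyl imidazolium ion to an alcohol, with a carboxylate taking the proton.

The forecaster thought of one concerted event on seeing these structures. The forecaster was shown the drawings, the bonds that change, the method and what was asked, but no number. It reasoned that no stable tetrahedral intermediate would form. The forecaster expected acetate to lie close to the cation in the gas phase. The forecaster reasoned that such a tight pair would make acetate a less free base and raise the barrier somewhat. The acetyl methylimidazolium should be a very strong acylating agent with an excellent neutral leaving group. The forecaster argued that collapsing an ion pair into neutral molecules would make the step clearly downhill and favour a lower barrier. It also thought that approach to C5 would cost something, with O4 on a fully substituted carbon next to a carbon bearing an aldehyde group. The forecaster concluded with one figure for the barrier.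

The forecaster reasoned that proton transfer and bond formation would advance together. It expected the forming O4-C5 bond to be long against a finished ester bond, with C5 only partly pyramidalised. It expected O4-H4 to be clearly stretched, with the proton shared, because alkoxide character on O4 should drive the attack.

I put that reasoning down and turn to the calculation. The neural network potential OrbMol v2 yielded energies and structures. The potential approximates ωB97M-V/def2-TZVPD. A small network trained on like steps at the potential's target DFT level corrected the electronic energies. Gas-phase electronic energy is meant, measured from the starting minimum; at the start of the path the molecules lie together as one complex.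

I take the overall balance of the step now, and the computation finds a -6.7 kcal/mol reaction energy between the path's two minima, where the products lie together as one complex. Then the height I want: the step needs a barrier of 22.0 kcal/mol. The blind guess of 16.0 kcal/mol for the barrier was 6.0 kcal/mol too low. A single conformer and arrangement of the partners was followed, and a lower one may exist.

Now the new ester bond. The optimised structure places O4-C5 at 1.75 Å in the transition structure. The forecast of 1.70 Å for O4-C5 turned out 0.05 Å too short. For comparison I note O4-C5 measuring 1.34 Å in the path's last minimum.

Next the leaving group. C5-N9 breaks in this step. I write down C5-N9 at 1.45 Å at the reactant end and C5-N9 at 1.54 Å in the transition structure.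

Now the acetate side. H4-O3 forms in this step. The computed geometry has H4-O3 measuring 1.16 Å at the saddle and H4-O3 at 1.01 Å at the path's end.

I want bond orders as well. The Wiberg bond orders stem from GFN2-xTB. Bond by bond, I note a bond order of 0.50 for O4-C5 in the transition structure, a bond order of 0.50 for H4-O3 and a bond order of 0.78 for C5-N9.

One bond remains. O4-H4 breaks in this step. It carries a bond order of 0.33 for O4-H4. Its length comes from two pictures: O4-H4 at 0.99 Å at the reactant end of the path and O4-H4 at 1.27 Å at the saddle. The forecast of 1.20 Å for O4-H4 was 0.07 Å too short. Electronic energies contain no zero-point energy, while a hydrogen moves in this step. A hydrogen bond that is not drawn joins the former H4 to N9 at the end. A hydrogen bond that is not drawn joins a hydroxyl hydrogen of the substrate that stays on its atom to O3 at the start and at the saddle point. At the end of this path the imidazole has left the carbon; a shallow tetrahedral adduct on the way is not ruled out at the reference level.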